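`COC(=O)c1ccc([C@@H:2]2[CH2:3][C:6](C(F)(F)F)=[N:5]2)cc1`

The single change between the two reactions is the group on C2: a 4-(methoxycarbonyl)phenyl group in `COC(=O)c1ccc([C@@H:2]2[CH2:3][C:6](C(F)(F)F)=[N:5]2)cc1`, a methoxy group in `CO[C@H:2]1[CH2:3][C:6](C(F)(F)F)=[N:5]1`. Both molecules contain a four-membered ring of three carbons and one nitrogen. Around that ring, C2 is bonded to C3 and N5, C3 is a methylene carbon, and C6 carries the trifluoromethyl group and a double bond to N5. The 4-(methoxycarbonyl)phenyl group reaches C2 through a ring carbon, the methoxy group through its oxygen. For the 4-(methoxycarbonyl)phenyl member the step is `COC(=O)c1ccc([C@@H:2]2[CH2:3][C:6](C(F)(F)F)=[N:5]2)cc1>>COC(=O)c1ccc(/[CH:2]=[N:5]/[C:6](C(F)(F)F)=[CH2:3])cc1`. One bond breaks, C3-C2, and the ring opens to a chain. Along that chain N5-C2 rises to a double bond, C3-C6 rises to a double bond, and C6-N5 drops to a single bond. The varied group stands on C2, an atom that loses a bond, and stays there in the open chain.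

How high is the barrier with each group on C2? How long is C3-C2 at each transition state? Where on the energy scale does each opened chain end?

The level is ωB97M-V/def2-TZVP//B3LYP-D3(BJ)/def2-SVP in the gas phase and the energies are given in electronic energy, unless something else is named; a barrier is counted from the reactant at its lowest located minimum. For this pair, from the methoxy member to the 4-(methoxycarbonyl)phenyl member the barrier in electronic energy above the reactant at its lowest located minimum at ωB97M-V/def2-TZVP//B3LYP-D3(BJ)/def2-SVP in the gas phase goes up by 5.8 kcal/mol, from 24.7 kcal/mol to 30.5 kcal/mol.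

The two saddle points can now be set side by side. By bond order is meant the Wiberg bond order in the IAO basis, at B3LYP-D3(BJ)/def2-SVP, and the transition state is central in both members. The bond to look at is the one that ends on the carbon carrying the varied group, C3-C2. C3-C2 at the transition state of the 4-(methoxycarbonyl)phenyl member, 2.09 Å, is longer than that bond at the transition state of the methoxy member, 2.04 Å.

The two steps end in the chains `C=C(/N=C/c1ccc(C(=O)OC)cc1)C(F)(F)F` and `C=C(/N=C/OC)C(F)(F)F`. The reaction energy in electronic energy between the separate, relaxed molecules of the two sides at ωB97M-V/def2-TZVP//B3LYP-D3(BJ)/def2-SVP in the gas phase for the 4-(methoxycarbonyl)phenyl member, -7.6 kcal/mol, is higher than that for the methoxy member, -15.1 kcal/mol. The two members also have a second pair of barriers: the barrier in electronic energy above the reactant at its lowest located minimum at B3LYP-D3(BJ)/def2-SVP in the gas phase for the 4-(methoxycarbonyl)phenyl member, 26.2 kcal/mol, is higher than that for the methoxy member, 21.5 kcal/mol.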